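In `[CH2:2]=[CH:7][C:4](=[CH2:9])F` a fluorine sits on C4, next to the methylene end C9, and C2 is the other methylene end. In `N#Cc1cccc([CH:8]=[O:1])c1` the aldehyde carbon C8 carries an aryl ring with a cyano group meta to it. The step as drawn is `F[C:4]([CH:7]=[CH2:2])=[CH2:9].N#Cc1cccc([CH:8]=[O:1])c1>>N#Cc1cccc([C@@H:8]2[CH2:9][C:4](F)=[CH:7][CH2:2][O:1]2)c1`.

As drawn, from left to right, this step is a hetero-Diels-Alder reaction of a diene with a heterodienophile.

The new bonds are C9-C8 and C2-O1. C8-O1 drops to a single bond, as do C9-C4 and C7-C2, and C4-C7 rises to a double bond. The fluorine stays on C4. The path at issue is the exo one, and its reacting atoms form a ring of six atoms at the transition state.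

The forecaster reasoned that an aldehyde is a poor dienophile and that a diene carrying only a fluorine gets no strong donation. It reasoned that the cyano group should pull electron density from the carbonyl and help bonding at C8. The forecaster judged that a neutral, uncatalysed step should still need a barrier above that of comparable all-carbon partners. For the energy of reaction, the forecaster reasoned that three pi bonds are traded for two sigma bonds and a new pi bond. It expected the strong carbon-oxygen pi bond and the lost conjugation of the aldehyde to leave a smaller net gain than with all-carbon partners.

Unless the sentence names something else, read every energy as electronic energy at ωB97M-V/def2-TZVP on geometries from B3LYP-D3(BJ)/def2-SVP in the gas phase and every barrier as measured from the separated molecules.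

The calculation arrives at a barrier that comes to 25.1 kcal/mol above the separated molecules, in electronic energy at ωB97M-V/def2-TZVP//B3LYP-D3(BJ)/def2-SVP in the gas phase.

The blind forecast of 28.0 kcal/mol for the barrier in electronic energy above the separated molecules at ωB97M-V/def2-TZVP//B3LYP-D3(BJ)/def2-SVP in the gas phase lies 2.9 kcal/mol over the calculated value.

Counting the vibrational zero point gives a barrier that comes to 26.7 kcal/mol above the separated molecules, in electronic energy with zero-point energy at ωB97M-V/def2-TZVP//B3LYP-D3(BJ)/def2-SVP in the gas phase. Enthalpy yields a barrier that comes to 25.9 kcal/mol above the separated molecules, in enthalpy at ωB97M-V/def2-TZVP//B3LYP-D3(BJ)/def2-SVP in the gas phase. The step to free energy brings a barrier that comes to 39.7 kcal/mol above the separated molecules, in free energy (harmonic, 1 atm) at ωB97M-V/def2-TZVP//B3LYP-D3(BJ)/def2-SVP in the gas phase. A separate treatment of the low modes produces a barrier that comes to 40.7 kcal/mol above the separated molecules, in free energy (low modes after Grimme, 1 atm) at ωB97M-V/def2-TZVP//B3LYP-D3(BJ)/def2-SVP in the gas phase.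

A standard state is the reference to which a free energy is referred, and for dissolved species this reference is a fixed molar concentration of each species.

On that reference the saddle point stands at a barrier that comes to 37.8 kcal/mol above the separated molecules, in free energy (harmonic, 1 M) at ωB97M-V/def2-TZVP//B3LYP-D3(BJ)/def2-SVP in the gas phase. The low-mode treatment there has a barrier that comes to 38.8 kcal/mol above the separated molecules, in free energy (low modes after Grimme, 1 M) at ωB97M-V/def2-TZVP//B3LYP-D3(BJ)/def2-SVP in the gas phase.

Now the geometries stay fixed and the method of the single-point energy changes: the barrier in electronic energy above the separated molecules in the gas phase, always with the saddle point and the minima on both sides as optimised at B3LYP-D3(BJ)/def2-SVP, comes to 20.1 kcal/mol at B3LYP-D3(BJ)/def2-SVP, 21.8 kcal/mol at M06-2X/6-31G(d), 25.0 kcal/mol at ωB97X-D/6-311+G(d,p), 23.2 kcal/mol at ωB97X-D/def2-SVP and 25.1 kcal/mol at ωB97M-V/def2-TZVP. Set against the geometry's own level, from B3LYP-D3(BJ)/def2-SVP to M06-2X/6-31G(d)//B3LYP-D3(BJ)/def2-SVP the barrier, counted from the separated molecules, rises by 1.7 kcal/mol; both barriers are in electronic energy in the gas phase. In the same comparison, from B3LYP-D3(BJ)/def2-SVP to ωB97X-D/def2-SVP//B3LYP-D3(BJ)/def2-SVP the barrier, counted from the separated molecules, rises by 3.1 kcal/mol; both barriers are in electronic energy in the gas phase. The last comparison runs alike: from B3LYP-D3(BJ)/def2-SVP to ωB97X-D/6-311+G(d,p)//B3LYP-D3(BJ)/def2-SVP the barrier, counted from the separated molecules, rises by 4.9 kcal/mol; both barriers are in electronic energy in the gas phase.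

The path ends on a -21.9 kcal/mol reaction energy between the minima at the two ends of the path, in electronic energy at ωB97M-V/def2-TZVP//B3LYP-D3(BJ)/def2-SVP in the gas phase. The geometry's own level has a -18.4 kcal/mol reaction energy between the minima at the two ends of the path, in electronic energy at B3LYP-D3(BJ)/def2-SVP in the gas phase. The separated species show a -25.1 kcal/mol reaction energy between the separate, relaxed molecules of the two sides, in electronic energy at ωB97M-V/def2-TZVP//B3LYP-D3(BJ)/def2-SVP in the gas phase.

The blind forecast of -17.0 kcal/mol for the reaction energy in electronic energy between the separate, relaxed molecules of the two sides at ωB97M-V/def2-TZVP//B3LYP-D3(BJ)/def2-SVP in the gas phase lies 8.1 kcal/mol over the calculated value.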